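Look at the two molecules as drawn before you think about any energy. The diene is `Cl[C:3]([CH:9]=[CH2:4])=[CH2:2]`: a chlorine sits on C3, an inner carbon of the four-carbon chain, while C2 and C4 are plain methylene ends. Its partner is `CO/[CH:6]=[CH:7]/[N+](=O)[O-]`: the double bond C6-C7 carries a methoxy group on C6 and a nitro group on C7, on opposite sides of that bond.

What has to happen to reach `CO[C@@H:6]1[CH2:4][CH:9]=[C:3](Cl)[CH2:2][C@H:7]1[N+](=O)[O-]`? Two bonds form, C4-C6 and C2-C7. C9-C3 rises to a double bond, and the chlorine stays on C3 beside it. C4-C9 drops to a single bond. C3-C2 drops to a single bond. C6-C7 drops to a single bond as well, and the methoxy and nitro groups end up on neighbouring ring carbons of a cyclohexene. At the saddle point the reacting atoms form a ring of six atoms, and the approach is endo.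

Now you can ask the real questions. How high is the barrier for this step? And how does that answer depend on the level at which you ask it? You need a convention before any value: energies are given in electronic energy at B3LYP-D3(BJ)/def2-SVP in the gas phase, unless something else is named, and a barrier is counted from the separated molecules. The saddle point and the minima on both sides were optimised at that level, and every other level named below is a single point on those structures.

Start at the geometry's own level. Here the calculation finds a barrier of 17.6 kcal/mol in electronic energy above the separated molecules at B3LYP-D3(BJ)/def2-SVP in the gas phase. The step ends with a -43.0 kcal/mol reaction energy in electronic energy between the separate, relaxed molecules of the two sides at B3LYP-D3(BJ)/def2-SVP in the gas phase.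

What do you get with the same basis set and the dispersion term left out? You get a barrier of 28.4 kcal/mol in electronic energy above the separated molecules at B3LYP/def2-SVP//B3LYP-D3(BJ)/def2-SVP in the gas phase. Against the starting level, going from B3LYP-D3(BJ)/def2-SVP to B3LYP/def2-SVP//B3LYP-D3(BJ)/def2-SVP, in electronic energy in the gas phase, raises the barrier, counted from the separated molecules, by 10.8 kcal/mol.

Next keep the starting method and change only the basis set. The computed result is a barrier of 22.4 kcal/mol in electronic energy above the separated molecules at B3LYP-D3(BJ)/def2-TZVP//B3LYP-D3(BJ)/def2-SVP in the gas phase. Put as a shift, going from B3LYP-D3(BJ)/def2-SVP to B3LYP-D3(BJ)/def2-TZVP//B3LYP-D3(BJ)/def2-SVP, in electronic energy in the gas phase, raises the barrier, counted from the separated molecules, by 4.9 kcal/mol.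

Then comes a different family of levels, taken in two basis sets. With the first of them you find a barrier of 18.9 kcal/mol in electronic energy above the separated molecules at M06-2X/6-31G(d)//B3LYP-D3(BJ)/def2-SVP in the gas phase. For that change, going from B3LYP-D3(BJ)/def2-SVP to M06-2X/6-31G(d)//B3LYP-D3(BJ)/def2-SVP, in electronic energy in the gas phase, raises the barrier, counted from the separated molecules, by 1.3 kcal/mol. With the second basis set, going from B3LYP-D3(BJ)/def2-SVP to M06-2X/def2-TZVP//B3LYP-D3(BJ)/def2-SVP, in electronic energy in the gas phase, raises the barrier, counted from the separated molecules, by 5.9 kcal/mol.

One level remains, and for it going from B3LYP-D3(BJ)/def2-SVP to ωB97X-D/def2-SVP//B3LYP-D3(BJ)/def2-SVP, in electronic energy in the gas phase, raises the barrier, counted from the separated molecules, by 4.2 kcal/mol.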